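I begin with what the forecaster could see. It could see the two structures, the bonds that change, the level and the medium. It could see no number of the calculation: no energy, no length, no bond order. I write the reaction down in the form it had: `Cl/[CH:8]=[CH:4]/[CH:1]=[CH2:6].Brc1ccc(C[CH:9]=[O:2])cc1>>Cl[C@H:8]1[CH:4]=[CH:1][CH2:6][O:2][C@H:9]1Cc1ccc(Br)cc1`.

The step drawn here, read from left to right, is a hetero-Diels-Alder reaction of a diene with a heterodienophile.

Partner A is `[CH2:6]=[CH:1]/[CH:4]=[CH:8]/Cl`, which bears C1, C4, C6 and C8, and partner B is `[O:2]=[CH:9]Cc1ccc(Br)cc1`, which bears O2 and C9.

I read the drawing step by step. C8 carries the chlorine. C8, C4, C1 and C6 form an open chain of four carbons, and C6 is a methylene end. C9 is the aldehyde carbon, joined to O2 and to a methylene that leads to a bromophenyl ring. Two bonds form: C8-C9 and C6-O2. C8-C4 drops to a single bond. C4-C1 rises to a double bond. C1-C6 drops to a single bond, and C9-O2 drops to a single bond. The product has a ring of six atoms, with O2 in it. That much is plain from the structures, and I commit to it.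

Now the forecaster's reasoning. The forecaster reasoned that C9 would be the electrophilic end of the carbonyl. It reasoned, probably mistakenly, that the chlorine lone pairs would make C8 the more nucleophilic end of the chain; such donation usually makes the far end, here C6, the more nucleophilic one. The forecaster expected C8-C9 to be the shorter forming bond at the transition state. It expected C6-O2 to be considerably longer. The forecaster thought a carbonyl would be a sluggish dienophile. It reasoned that the carbon-oxygen pi bond was strong and that no acid was present to activate the aldehyde. The forecaster argued that the electronic climb and the entropy lost on bringing two molecules together would both enter the free energy barrier. It pictured one bond advanced and the other still long at the transition state. The forecaster concluded that the transition state would be central.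

I turn to the calculation and go through these items one at a time. The saddle point has a single imaginary frequency of 540i cm-1. Along the path the bonds change in one stage.

I take the new carbon-carbon bond now. The path gives C8-C9 at 1.54 Å at the product end of the path and C8-C9 at 2.08 Å at the transition state. The forecast of 2.05 Å for C8-C9 was 0.03 Å too short, which counts as a hit.

The new carbon-oxygen bond comes next. The path gives C6-O2 at 1.42 Å at the product end of the path and C6-O2 at 1.99 Å at the transition state. The forecast of 2.40 Å for C6-O2 was 0.41 Å too long.

Lengths alone are a poor guide to how far the step has gone, and I want a second measure. By bond order is meant the Wiberg bond order in the IAO basis, by charge the IAO charge, at B3LYP-D3(BJ)/def2-SVP. The saddle point carries a bond order of 0.45 for C8-C9 at the transition state and a bond order of 0.37 for C6-O2. The old carbonyl bond stands at a bond order of 1.44 for C9-O2. In the chain I read a bond order of 1.38 for C8-C4, a bond order of 1.43 for C4-C1 and a bond order of 1.45 for C1-C6. C8-C9 has covered 46% of the way to its product bond order, and C6-O2 has covered 39% of the way to its product bond order. On average the two forming bonds stand at 42% of their change in bond order. The calculation also has a synchronicity of 0.92 at the transition state. The blind forecast that the transition state would be central holds: the transition state is central.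

Only the energies remain. Unless the sentence names something else, read every energy as free energy (low modes after Grimme, 1 atm) at ωB97M-V/def2-TZVP on geometries from B3LYP-D3(BJ)/def2-SVP in the gas phase and every barrier as measured from the separated molecules. The overall step comes to a reaction energy of -9.0 kcal/mol at ωB97M-V/def2-TZVP//B3LYP-D3(BJ)/def2-SVP in the gas phase, in free energy (low modes after Grimme, 1 atm), between the separate, relaxed molecules of the two sides. I split the climb into its parts. The 27.9 kcal/mol of electronic energy to distort partner A, the 13.7 kcal/mol of electronic energy to distort partner B and the electronic interaction energy of -25.8 kcal/mol between them add up to the barrier of 15.8 kcal/mol in electronic energy above the separated molecules at B3LYP-D3(BJ)/def2-SVP in the gas phase. Now the number I have been heading for. The step costs a 40.6 kcal/mol barrier at ωB97M-V/def2-TZVP//B3LYP-D3(BJ)/def2-SVP in the gas phase, in free energy (low modes after Grimme, 1 atm), above the separated molecules. The blind forecast of 34.0 kcal/mol for the barrier in free energy (low modes after Grimme, 1 atm) above the separated molecules at ωB97M-V/def2-TZVP//B3LYP-D3(BJ)/def2-SVP in the gas phase was 6.6 kcal/mol too low.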